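`[Pd+:3]<-1([C@H:5]([CH2:1]c2cc(OC(c3nccnc3)=O)cnc2)C(=O)OC)<-[P:6](c2ccccc2)(CC[P:4]1(c1ccccc1)c1ccccc1)c1ccccc1>>[PdH+:3]<-1<-2(<-[P:6](CC[P:4]2(c2ccccc2)c2ccccc2)(c2ccccc2)c2ccccc2)<-[CH:5](C(=O)OC)=[CH:1]1c1cc(cnc1)OC(=O)c1cnccn1` How hard is this step, you ask? Walk the structure from its far end: a pyrazine ring bears a carbonyl whose oxygen leads to a pyridine ring, that pyridine ring is bonded to C1, C1 is bonded to H1 and to C5, and C5 carries a methyl ester and is bonded to Pd3. The ligands on Pd3 at the start include bis(diphenylphosphino)ethane. Though it is not drawn, at the start H1 and C1 are already held by Pd3, an agostic contact. What happens here is the loss of a beta hydrogen from a cationic palladium alkyl to the metal. In the drawing Pd3-H1 forms while C1-H1 breaks; C1 joins Pd3 as part of the bound alkene. Both geometries and energies were taken from a neural network potential, OrbMol v2. The whole carries a single positive charge, with no counterion. This is a single step of the cycle, from a complex taken as formed.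

A blind forecaster, given the drawing, the kind of step and a note on the starting form but no number, reasoned that the agostic start had already stretched C1-H1 and partly formed the contact to the metal, leaving H1 only a slide from C1 onto Pd3, and it called the barrier small. It judged that the rigid chelate kept the two remaining sites next to each other, as the step requires, with no need to open, but it charged some energy for setting the hydride opposite a phosphorus donor. It saw the ester on C5 making the new alkene a weaker donor to the cationic metal, and the aryl on C1 helping the hydrogen leave a little, though the electron-poor pyridine ring offset that help. It counted the alkene's conjugation with ester and ring in favour of the product. It predicted a slightly uphill step, the agostic form being well stabilised at this electrophilic metal. It placed the saddle late, near the hydride-alkene product, as the reverse insertion looked almost barrierless, with Pd3-H1 almost a full bond and C1-H1 well stretched.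

Now the calculation. OrbMol v2 was fitted to ωB97M-V/def2-TZVPD, and a small network taught at this level on like steps corrected its electronic energies. Zero-point energy is missing from the electronic energies, and a hydrogen moves in this step. Energies are gas-phase electronic energy, measured from the starting minimum. The calculation gives this step a barrier that comes to 5.6 kcal/mol. The path began from a single starting conformer. On the barrier the forecaster gave 5.5 kcal/mol, which is 0.1 kcal/mol too low. The second minimum sits 4.4 kcal/mol above the first, and the forecast of 3.0 kcal/mol for the end minus the start proved 1.4 kcal/mol too low. In one direction, forward or back, the barrier lies near the method's error.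

Next, the geometry. Before the step C1-H1 is 1.18 Å, at the transition state 1.73 Å, and on C1-H1 in the transition state the forecaster gave 1.48 Å, which is 0.25 Å too short. At the transition state Pd3-H1 is 1.59 Å, after the step 1.56 Å, and on Pd3-H1 in the transition structure the forecaster offered 1.62 Å, which is 0.03 Å too long. The angle C1-H1-Pd3 runs from 87° at the transition state to 73° after the step. Before the step Pd3-C1 is 2.33 Å, at the saddle point 2.28 Å. Pd3-C5 is 2.05 Å before the step, 2.16 Å at the transition state and 2.25 Å after the step. C5-C1 goes from 1.50 Å through 1.41 Å at the saddle to 1.38 Å. Pd3-P4 is 2.26 Å before the step, 2.35 Å in the transition structure and 2.38 Å after the step. Pd3-P6 is 2.34 Å before the step, 2.28 Å in the transition state and 2.25 Å after the step. On Pd3, C5 lies opposite P6 at the start and the former H1 opposite P4 at the end; rearranged forms were not examined. The bound alkene ends with its two groups on one side of the double bond.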